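`c1ccc([C:9]2=[C:7](C3CCC3)[C:1](=[O:4])[C:3](=[O:6])[O:2]2)cc1`

Start with what sits around C3. C3 carries O6 as a carbonyl oxygen and stands between the ring oxygen O2 and C1. C1 carries its own carbonyl oxygen, O4, and is bonded to C7. C7 bears a cyclobutyl group and is double-bonded to C9. C9 bears a phenyl group and is bonded to O2, in a five-membered ring. The step as drawn is `c1ccc([C:9]2=[C:7](C3CCC3)[C:1](=[O:4])[C:3](=[O:6])[O:2]2)cc1>>[O+:6]#[C-:3].c1ccc([C:9](=[O:2])[C:7](C2CCC2)=[C:1]=[O:4])cc1`. As drawn, from left to right, this step is a loss of carbon monoxide from a furan-2,3-dione to an alpha-oxoketene.

Two bonds break, O2-C3 and C3-C1, and C3 leaves with O6. On the right-hand side of the drawing, O2-C9 rises to a double bond, C7-C9 drops to a single bond, C1-C7 rises to a double bond and C3-O6 rises to a triple bond. O2 ends up as a ketone oxygen on C9, next to the phenyl group.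

The forecaster reasoned that the bond between the two carbonyl carbons would be weak and ready to go. It argued that the lactone carbon-oxygen bond would be the more reluctant to stretch. So it expected C3-C1 to lengthen first, with O2-C3 giving way only then. It pictured C3 staying on O2 for a while once C1 had let go. The forecaster expected a clear lag between the two bonds and a path in two stages through a single transition state near the middle of the path. The forecaster also reasoned that the stability of the two neutral products should help hold the barrier down, and it named a value.

Now to the calculation. Bond orders are Wiberg bond orders in the IAO basis and charges are IAO charges. What follows is electronic energy at B3LYP-D3(BJ)/def2-SVP in the gas phase wherever nothing else is named, with each barrier counted from the minimum at the reactant end of the path.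

Follow the two bonds at C3 in the calculation: at 50% of the stretch of the path in which the bonds change the electronic energy at B3LYP-D3(BJ)/def2-SVP in the gas phase is 34.1 kcal/mol above the minimum at the reactant end of the path, with O2-C3 at 2.10 Å (bond order 0.23), C3-C1 at 2.11 Å (0.33). Where does the transition state lie? The transition state comes at 51% of the stretch of the path in which the bonds change. The blind forecast that the transition state would be central does not hold: judged by how far the bond changes have come, the transition state is late.

The climb to it comes out as a 34.2 kcal/mol barrier in electronic energy above the minimum at the reactant end of the path at B3LYP-D3(BJ)/def2-SVP in the gas phase. Right beside it stands a 32.2 kcal/mol barrier in electronic energy above the minimum at the reactant end of the path at ωB97M-V/def2-TZVP//B3LYP-D3(BJ)/def2-SVP in the gas phase. As for the height, the blind forecast of 33.0 kcal/mol for the barrier in electronic energy above the minimum at the reactant end of the path at B3LYP-D3(BJ)/def2-SVP in the gas phase lies 1.2 kcal/mol under the calculated value and counts as a hit.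

Do O2-C3 and C3-C1 change together or one after the other? The blind forecast that C3-C1 would change before O2-C3 along the path does not hold: along the path C3-C1 lags behind O2-C3. At the transition state, O2-C3 is further along than C3-C1. In numbers, O2-C3 reaches half of its change at 26% of the stretch of the path in which the bonds change, and C3-C1 reaches half of its change at 42% of that stretch.

Look at O2-C3 and C3-C1 once more: at 76% of the stretch of the path in which the bonds change the electronic energy at B3LYP-D3(BJ)/def2-SVP in the gas phase is 32.2 kcal/mol above the minimum at the reactant end of the path, with O2-C3 at 2.34 Å (bond order 0.11), C3-C1 at 2.44 Å (0.12). The point at 76% of that stretch is not the path's end: its energy stands 8.1 kcal/mol above the minimum at the product end of the path. The calculation gives a reaction energy in electronic energy between the minima at the two ends of the path at B3LYP-D3(BJ)/def2-SVP in the gas phase that comes to 24.1 kcal/mol.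

And the shape of the path? The blind forecast that the path would run in two stages holds: the path runs in two stages through a single transition state, with no minimum between them. B3LYP-D3(BJ)/def2-SVP puts this step's reaction energy too high: on the same geometries ωB97M-V/def2-TZVP gives +16.0 kcal/mol.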